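The forecaster in this case saw the structures, the bonds that change, the level, the medium and what was asked. What the forecaster could not see was any number of the calculation. The step under discussion is `C[N+:1](=[CH2:2])[N-:8]C(=O)c1ccccc1.N#CC[C:4]#[CH:6]>>C[N:1]1[CH2:2][C:4](CC#N)=[CH:6][N:8]1C(=O)c1ccccc1`. The step drawn here, read from left to right, is a 1,3-dipolar cycloaddition of an azomethine imine to an alkyne. In this drawing, partner A is `[CH2:2]=[N+:1](C)[N-:8]C(=O)c1ccccc1`, which bears N1, C2 and N8, and partner B is `[CH:6]#[C:4]CC#N`, which bears C4 and C6. N1 carries a methyl group and is joined to the methylene carbon C2 and to N8, and N8 carries the benzoyl group. C4 is the internal alkyne carbon and carries the cyanomethyl group, while C6 is the terminal alkyne carbon. C2-C4 and N8-C6 form in the drawn step, C2-N1 drops to a single bond, and C4-C6 drops to a double bond. The drawn product has a five-membered ring.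

The forecaster reasoned that the methyl group on N1 pushed density toward C2, and so mistook C2 for the most nucleophilic site of the dipole, which in an azomethine imine is the terminal nitrogen, N8. In keeping with that premise, it reasoned that the benzoyl carbonyl drew off the lone pair of N8 and left that end a poorer nucleophile. The cyanomethyl group was thought to polarize the triple bond so that C4 would be the better site for nucleophilic attack and C6 would keep density to meet the nitrogen. From these assumed polarities the forecaster inferred that C2-C4 should lead at the transition state. It expected C2-C4 to be the shorter of the two forming bonds and N8-C6 to lag. The forecaster judged the alkyne weakly activated and the dipole stabilized by conjugation with the benzoyl group, and it drew its estimate of the barrier from these two points. The forecaster expected a strongly exothermic step, and it concluded that the transition state should sit early along the path.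

In the calculation, the path has a single stage, and its saddle point has a single imaginary frequency of 357i cm-1. Of the stretching of the two forming bonds in the imaginary mode, C2-C4 makes up 74%. At the methylene end of the new ring, the optimised structure has a C2-C4 distance of 2.26 Å at the transition state. The forecast of 2.22 Å for C2-C4 was 0.04 Å too short, which counts as a hit. The nitrogen end of the ring has an N8-C6 distance of 2.25 Å. The forecast of 2.45 Å for N8-C6 was 0.20 Å too long. The path ends at a C2-C4 distance of 1.52 Å at the product end of the path and an N8-C6 distance of 1.40 Å.

For how far the bonds have come, the charges are IAO charges and the bond orders are of Wiberg's kind, in the IAO basis, at B3LYP-D3(BJ)/def2-SVP. The bond order of C2-C4 at the transition state, 0.30, and that of N8-C6, 0.27, are about the same. The drawn double bond C2-N1 and triple bond C4-C6 show a C2-N1 bond order of 1.44 at the transition state and a C4-C6 bond order of 2.53. C2-C4 has covered 29% of the way to its product bond order, and N8-C6 has covered 24% of the way to its product bond order. The two forming bonds have made 27% of their change in bond order on average. The two new bonds also carry a synchronicity of 0.91 at the transition state. The blind forecast that the transition state would be early holds: the transition state is early.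

As for the movement of charge, partner A has given up 0.07 e of charge at the transition state, and partner B has taken up 0.07 e of charge at the transition state. The separate molecules supply the orbital energies. Partner A has the HOMO of partner A at -6.1 eV at B3LYP-D3(BJ)/def2-SVP and the LUMO of partner A at -1.9 eV at B3LYP-D3(BJ)/def2-SVP. Partner B has the HOMO of partner B at -8.1 eV at B3LYP-D3(BJ)/def2-SVP and the LUMO of partner B at 0.0 eV at B3LYP-D3(BJ)/def2-SVP. On the two possible pairings, the gap from the HOMO of partner A to the LUMO of partner B at B3LYP-D3(BJ)/def2-SVP, 6.2 eV, and the gap from the HOMO of partner B to the LUMO of partner A at B3LYP-D3(BJ)/def2-SVP, 6.2 eV, are about the same.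

The energies remain. Energies are given in electronic energy at PBE0-D3(BJ)/def2-TZVP//B3LYP-D3(BJ)/def2-SVP in the gas phase and a barrier is counted from the complex of the two partners, unless something else is named. The whole step comes to a -61.5 kcal/mol reaction energy between the minima at the two ends of the path, in electronic energy at PBE0-D3(BJ)/def2-TZVP//B3LYP-D3(BJ)/def2-SVP in the gas phase. For the barrier, on the geometries optimised at B3LYP-D3(BJ)/def2-SVP, the saddle point's and those of the minima on both sides, the barrier in electronic energy above the complex of the two partners in the gas phase comes to 11.8 kcal/mol at B3LYP-D3(BJ)/def2-SVP, 13.5 kcal/mol at B3LYP-D3(BJ)/def2-TZVP, 14.7 kcal/mol at ωB97M-V/def2-TZVP, 15.9 kcal/mol at ωB97X-D/def2-TZVP and 11.5 kcal/mol at PBE0-D3(BJ)/def2-TZVP. The blind forecast of 17.0 kcal/mol for the barrier in electronic energy above the complex of the two partners at PBE0-D3(BJ)/def2-TZVP//B3LYP-D3(BJ)/def2-SVP in the gas phase was 5.5 kcal/mol too high. With the geometries unchanged, a better level, ωB97M-V/def2-TZVP, gives this step a reaction energy of -57.1 kcal/mol.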